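Question: for the step `CC(=O)c1ccc([C:1](=O)[O:6]/[CH:4]=[N:7]/C)cc1>>CC(=O)c1ccc([C:1](=O)[N:7](C)[CH:4]=[O:6])cc1`, what has to change at the labelled atoms, and how is the barrier of such a step corrected?

The step drawn here, read from left to right, is a Mumm rearrangement.

The bonds to be made and broken are N7-C1, which forms, and O6-C1, which breaks. The reactant is built around a chain of four heavy atoms: the carbonyl carbon C1, the oxygen O6, the carbon C4 and the nitrogen N7. C1 carries its own carbonyl oxygen and stands on a benzene ring, and that ring bears an acetyl group para to C1. O6 is the single-bonded oxygen that links C1 to C4. C4 bears one hydrogen and is joined to N7 by a double bond. N7 bears a methyl group, and in the reactant it has no bond to C1. As drawn, C4-N7 also drops to a single bond, and C4-O6 rises to a double bond. The product is an imide: N7 now bears the methyl group, the acyl carbon C1 and C4, and C4 is a formyl carbon with its hydrogen and a double bond to O6. Reactant and product are neutral isomers as drawn.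

The two barriers are taken from the reactant at its lowest located minimum; one level serves throughout, B3LYP-D3(BJ)/def2-SVP in the gas phase, for geometries and harmonic frequencies too; in this class one molecule passes through the saddle point.

Zero-point energy is what a molecule's vibrations keep at absolute zero; a barrier takes in its change from starting point to saddle point.

This step's barrier: 22.4 kcal/mol in electronic energy, 21.6 kcal/mol with zero-point energy; the correction is -0.8 kcal/mol.

Among 155 steps of this class the correction runs from -1.1 kcal/mol to -0.6 kcal/mol in four cases of five, with -0.8 kcal/mol as its median; the step told here lies inside that range.

To estimate a further step of this class, take 0.8 kcal/mol off its electronic barrier and expect to be within 0.3 kcal/mol, as for at least four in five counted steps.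

For this step the median correction gives 21.6 kcal/mol, the computed barrier 21.6 kcal/mol: a gap of 0.0 kcal/mol, inside the margin.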